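The reaction as drawn is `[CH:6]#[N+:1][CH2-:8].C[C:4](Oc1ccccc1)=[CH2:7]>>C[C@@:4]1(Oc2ccccc2)[CH2:8][N:1]=[CH:6][CH2:7]1`. In the left partner, N1 carries the formal positive charge and stands between C6, triply bonded to it, and the methylene end C8, which carries the formal negative charge. In the alkene, C7 is a bare methylene end, while C4 bears a methyl group and a phenoxy group. Two bonds form, C6-C7 and C8-C4, while N1-C6 drops to a double bond and C7-C4 drops to a single bond. The product is a five-membered ring that holds one nitrogen.

As drawn, from left to right, this step is a 1,3-dipolar cycloaddition of a nitrile ylide to an alkene.

The forecaster reasoned that this dipole would be highly reactive toward simple alkenes. The forecaster expected the phenoxy group to make the alkene electron rich and to weaken the dipole's favoured orbital interaction somewhat. The forecaster thought that building a quaternary carbon at C4 and bending the dipole from linear would add further resistance. The forecaster concluded that these costs would raise the barrier above that of the parent pair, but that the dipole's intrinsic reactivity would keep it down. The forecaster expected a strongly exothermic step because two strong single bonds and a carbon-nitrogen double bond would replace one pi bond and the weak dipole.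

Unless something else is named, barriers are counted from the separated molecules and given in electronic energy, in the gas phase, at ωB97M-V/def2-TZVP//B3LYP-D3(BJ)/def2-SVP. For the climb to the saddle point, the calculation arrives at a barrier that comes to 12.4 kcal/mol above the separated molecules, in electronic energy at ωB97M-V/def2-TZVP//B3LYP-D3(BJ)/def2-SVP in the gas phase. The blind forecast of 10.0 kcal/mol for the barrier in electronic energy above the separated molecules at ωB97M-V/def2-TZVP//B3LYP-D3(BJ)/def2-SVP in the gas phase turned out 2.4 kcal/mol too low.

This is one number among several for the same saddle point. The first stop is a barrier that comes to 13.7 kcal/mol above the separated molecules, in electronic energy with zero-point energy at ωB97M-V/def2-TZVP//B3LYP-D3(BJ)/def2-SVP in the gas phase. The next stop is a barrier that comes to 13.1 kcal/mol above the separated molecules, in enthalpy at ωB97M-V/def2-TZVP//B3LYP-D3(BJ)/def2-SVP in the gas phase. The calculation then reaches a barrier that comes to 26.2 kcal/mol above the separated molecules, in free energy (harmonic, 1 atm) at ωB97M-V/def2-TZVP//B3LYP-D3(BJ)/def2-SVP in the gas phase. A different treatment of the low modes leads to a barrier that comes to 26.3 kcal/mol above the separated molecules, in free energy (low modes after Grimme, 1 atm) at ωB97M-V/def2-TZVP//B3LYP-D3(BJ)/def2-SVP in the gas phase.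

For dissolved species, the standard state of a free energy is the reference concentration at which every species is taken to stand, commonly unit molarity. A change of standard state leads to a barrier that comes to 24.3 kcal/mol above the separated molecules, in free energy (harmonic, 1 M) at ωB97M-V/def2-TZVP//B3LYP-D3(BJ)/def2-SVP in the gas phase. With the other treatment of the low modes, the same change leads to a barrier that comes to 24.4 kcal/mol above the separated molecules, in free energy (low modes after Grimme, 1 M) at ωB97M-V/def2-TZVP//B3LYP-D3(BJ)/def2-SVP in the gas phase.

The level of theory is the remaining variable: with the saddle point and the minima on both sides kept as optimised at B3LYP-D3(BJ)/def2-SVP, the barrier in electronic energy above the separated molecules in the gas phase comes to 8.9 kcal/mol at B3LYP-D3(BJ)/def2-SVP, 8.9 kcal/mol at M06-2X/6-31G(d), 12.4 kcal/mol at M06-2X/def2-TZVP, 14.0 kcal/mol at ωB97X-D/def2-TZVP and 12.4 kcal/mol at ωB97M-V/def2-TZVP. Set against the level of the geometry, going from B3LYP-D3(BJ)/def2-SVP to M06-2X/6-31G(d)//B3LYP-D3(BJ)/def2-SVP, in electronic energy in the gas phase, moves the barrier, counted from the separated molecules, by 0.0 kcal/mol: the two values count as about the same. Next, going from B3LYP-D3(BJ)/def2-SVP to M06-2X/def2-TZVP//B3LYP-D3(BJ)/def2-SVP, in electronic energy in the gas phase, raises the barrier, counted from the separated molecules, by 3.5 kcal/mol. Last of the three, going from B3LYP-D3(BJ)/def2-SVP to ωB97X-D/def2-TZVP//B3LYP-D3(BJ)/def2-SVP, in electronic energy in the gas phase, raises the barrier, counted from the separated molecules, by 5.1 kcal/mol.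

The path ends with a reaction energy of -69.8 kcal/mol between the minima at the two ends of the path, in electronic energy at ωB97M-V/def2-TZVP//B3LYP-D3(BJ)/def2-SVP in the gas phase. It also shows a reaction energy of -61.9 kcal/mol between the minima at the two ends of the path, in electronic energy at B3LYP-D3(BJ)/def2-SVP in the gas phase. The two sides show a reaction energy of -72.6 kcal/mol between the separate, relaxed molecules of the two sides, in electronic energy at ωB97M-V/def2-TZVP//B3LYP-D3(BJ)/def2-SVP in the gas phase. The blind forecast of -68.0 kcal/mol for the reaction energy in electronic energy between the separate, relaxed molecules of the two sides at ωB97M-V/def2-TZVP//B3LYP-D3(BJ)/def2-SVP in the gas phase turned out 4.6 kcal/mol too high.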